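A: Here is the step: `CC(C)(C)O[C:7]1=[CH:3][C:1](=O)[C@@H:8]1C>>CC(C)(C)O/[C:7](=[CH:8]/C)[CH:3]=[C:1]=O`. The four-membered ring of `C[C@H:8]1[C:1](=O)[CH:3]=[C:7]1OC(C)(C)C` carries a tert-butoxy group on C7, a methyl group and a hydrogen on C8, a carbonyl oxygen on C1 and one hydrogen on C3.

B: What kind of step is it?

A: The step drawn here, read from left to right, is an electrocyclic ring opening of a cyclobutenone to a vinylketene.

B: Which bonds change as drawn?

A: C1-C8 breaks. C1-C3 rises to a double bond, C7-C8 rises to a double bond, and C3-C7 drops to a single bond. The breaking bond joins the carbonyl carbon to the carbon with the methyl group, and the tert-butoxy oxygen sits on the ring carbon next to that methyl-bearing end.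

B: How long is the breaking bond at the saddle point, and does charge gather at either of its ends?

A: Take the length on its own for now. The optimised structures have a C1-C8 distance of 1.57 Å at the reactant end of the path and a C1-C8 distance of 2.16 Å at the transition state. For the rest, by bond order is meant the Wiberg bond order in the IAO basis, by charge the IAO charge, at B3LYP-D3(BJ)/def2-SVP.

B: Then how far has each bond come at that point?

A: The saddle point holds a C1-C8 bond order of 0.37 at the transition state and a C1-C3 bond order of 1.40. Beside them stand a C7-C8 bond order of 1.30 and a C3-C7 bond order of 1.24. C1-C8 has made 62% of its change in bond order.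

B: Where does that place it between reactant and product?

A: The transition state is late, and the path runs in one stage.

B: And the charges at the two ends of the breaking bond?

A: The calculation places -0.16 e on C8 at the reactant end of the path, then -0.24 e on C8 at the transition state. The other end of the bond has 0.37 e on C1 at the reactant end of the path, then 0.40 e on C1 at the transition state.

B: How high is the climb?

A: Barriers are counted from the minimum at the reactant end of the path; unless something else is named they are given in electronic energy, in the gas phase, at ωB97M-V/def2-TZVP//B3LYP-D3(BJ)/def2-SVP. The step faces a barrier in electronic energy above the minimum at the reactant end of the path at ωB97M-V/def2-TZVP//B3LYP-D3(BJ)/def2-SVP in the gas phase that comes to 31.8 kcal/mol.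

B: Does a surrounding medium change that?

A: The barrier, counted from the reactant at its lowest located minimum, rises by 2.8 kcal/mol on the way from the gas phase into the SMD (solvation model based on density) continuum model of acetonitrile, at B3LYP-D3(BJ)/def2-SVP, in electronic energy.

B: Where does the step end?

A: The path ends at `C/C=C(\C=C=O)OC(C)(C)C`, with an 8.9 kcal/mol reaction energy in electronic energy between the minima at the two ends of the path at ωB97M-V/def2-TZVP//B3LYP-D3(BJ)/def2-SVP in the gas phase.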